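Bonds to account for in `[C@@H]12CN(C(C(C)(C)C)=O)C[C@H]2C[N:2](Cc2oc([N+](=O)[O-])cc2)C1.Fc1ccc(cc1)[CH2:7][Br:9]>>CC(C)(C)C(=O)N1C[C@@H]2C[N@@+:2](Cc3ccc([N+](=O)[O-])o3)([CH2:7]c3ccc(F)cc3)C[C@@H]2C1.[Br-:9]`: N2-C7 forms and C7-Br9 breaks. The change drawn is a substitution of halide by a tertiary amine.

Now the surroundings of the reacting atoms, read off the drawing. The substrate is built from two fused five-membered rings, each holding one nitrogen. N2 is bonded to two ring methylene carbons and to a third methylene that carries a furan ring with a nitro group. The other ring nitrogen bears a pivaloyl group. C7 is a methylene carbon bonded to Br9 and to a benzene ring, with fluorine para to C7. In the product N2 bears four carbons and a formal positive charge, and Br9 is a bromide anion.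

What is open? How long are the two changing bonds at the saddle point, how straight is the line through the three reacting atoms, and how high is the barrier?

Two reference lengths help here. For the breaking bond, the calculation gives C7-Br9 measuring 1.96 Å at the path's reactant end. For the forming bond, the reference is N2-C7 measuring 1.54 Å at the end of the path. The saddle point shows 1.96 Å for N2-C7 and 2.60 Å for C7-Br9 in the transition state. And the line through the three atoms? The geometry has N2-C7-Br9 at 159° in the transition state.

Lengths alone leave the electronic picture open. GFN2-xTB supplied the Wiberg bond orders and the charges. How far has each bond changed? The computed structure carries N2-C7 with a bond order of 0.37 at the transition state and C7-Br9 with a bond order of 0.43. Which partner gives electrons? The substrate has given up charge at the transition state, and the fluorobenzyl bromide has taken up charge at the transition state.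

Last question: how high is this step?

The measure is gas-phase free energy (low modes treated after Grimme, at 298 K and 1 atm), from the separate molecules, save where noted. Both geometries and energies stem from the neural network potential OrbMol v2. For this displacement the calculation arrives at a barrier of 36.1 kcal/mol. One initial conformer underlies the barrier. The potential was trained to match ωB97M-V with def2-TZVPD.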